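`N#Cc1cc[c:4]([C:1](=O)[N:8]=[N+:6]=[N-:3])cc1>>N#Cc1cc[c:4]([N:8]=[C:1]=O)cc1.[N:6]#[N:3]`

`O=[C:1]([N:8]=[N+:6]=[N-:3])[c:4]1ccc(Cl)cc1>>[N:3]#[N:6].O=[C:1]=[N:8][c:4]1ccc(Cl)cc1`

One class holds both reactions shown: taken from left to right as drawn, either one is a Curtius rearrangement.

One change separates the two: the 4-cyanophenyl member has a cyano group on the ring where the 4-chlorophenyl member has a chlorine atom. Left-hand side, in each member: one molecule, an acyl azide, with ring carbon C4 bonded to the carbonyl carbon C1, and C1 bonded to the nitrogen chain N8, N6, N3. Right-hand side, in each member: two molecules. One is the aryl isocyanate, where C4 is bonded to N8, N8 to C1, and C1 to its oxygen. The other is molecular nitrogen, made up of N6 and N3. The bond changes are the same in both members. New on the right-hand side: C4-N8. Gone from the left-hand side: C4-C1 and N8-N6. C1-N8, drawn single on the left, rises to a double bond. N6-N3, drawn double on the left, rises to a triple bond. The cyano group or the chlorine atom sits on the ring carbon opposite C4, on both sides of each reaction. That ring carbon is three bonds away from C4: it is neither an atom whose bonds change nor next to one, so the changed group is further off.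

Reactants and products keep the structures optimised at B3LYP-D3(BJ)/def2-SVP, where their harmonic frequencies are computed as well; the level B3LYP-D3(BJ)/def2-SVP and the gas phase are common to the four reaction energies; lower means more negative or less positive, and a lower member is named only where the two differ by more than 1.0 kcal/mol; right-hand side less left-hand side, taken between the separate, relaxed molecules of the two sides: that is either member's reaction energy; free energy is meant at 298.15 K, with each molecule as an ideal gas at 1 atm; where one molecule becomes two, vibration is traded for the free motion of a further molecule, and the entropy so gained puts the reaction energy in free energy below the electronic one.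

Taken in electronic energy, the reaction energy is -45.1 kcal/mol in the 4-cyanophenyl member's case and -43.5 kcal/mol in the 4-chlorophenyl member's, so that the 4-cyanophenyl member lies 1.6 kcal/mol lower.

The 4-cyanophenyl member's reaction energy in free energy amounts to -58.0 kcal/mol, the 4-chlorophenyl member's to -56.4 kcal/mol; the difference comes to 1.6 kcal/mol, and the lower value belongs to the 4-cyanophenyl member.

The difference, the 4-chlorophenyl member's reaction energy less the 4-cyanophenyl member's, is what a formal exchange would cost or give: the 4-chlorophenyl member's reaction forwards together with the 4-cyanophenyl member's backwards.

The step from electronic energy to free energy changes the reaction energy of the 4-cyanophenyl member by -12.9 kcal/mol and that of the 4-chlorophenyl member by -12.9 kcal/mol; the difference is +1.6 kcal/mol both times: unchanged to the tenth.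

Within the class (297 counted pairs from 203 reactions), a pair's difference changes by a median of 0.4 kcal/mol, against 12.7 kcal/mol for a reaction energy alone, both as sizes; in eight pairs out of ten the change is 0.8 kcal/mol or less; a lower member can be named in electronic energy in 148 pairs: in free energy the same member is lower in 126, the other in none, and the call is too close in 22; that count includes this pair.

On a further pair from this class, carry the difference in electronic energy over unchanged; eight times out of ten the difference in free energy lies within 0.8 kcal/mol of that; of the 148 ranked pairs the ranking survives in 126; one reaction energy alone shifts by 12.7 kcal/mol in the median, at least double the 0.4 kcal/mol of a difference; the accuracy of the harmonic treatment is not what these counts test.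

In this pair the difference is the same to the tenth at both settings, within the rule's 0.8 kcal/mol; and the 4-cyanophenyl member keeps the lower reaction energy from electronic energy to free energy.

How often such an estimate holds was counted on some computed cases of the class; for further cases it may hold less often.

B3LYP-D3(BJ)/def2-SVP puts the electronic reaction energies too high: on the same geometries ωB97M-V/def2-TZVP gives -54.0 kcal/mol for the 4-cyanophenyl member and -52.5 kcal/mol for the 4-chlorophenyl member.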